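In `[CH3:8][OH:3].CC(C)C[C:9](C(F)(F)F)=[O:4]>>[CH2:8]=[O:3].CC(C)C[C@@H:9](C(F)(F)F)[OH:4]`, the bonds to be made are H8-C9 and H3-O4, and the bonds to be broken are H8-C8 and O3-H3. As drawn, from left to right, this step is an uncatalysed transfer of two hydrogens from an alcohol to a carbonyl group.

What are the two molecules on the left? The alcohol is methanol, `[CH3:8][OH:3]`: C8 carries O3, H3 sits on O3, and H8 is one of the three hydrogens on C8. The carbonyl partner is the ketone `CC(C)C[C:9](=[O:4])C(F)(F)F`, whose carbonyl carbon C9 bears O4, a trifluoromethyl group and an isobutyl chain.

Where does each hydrogen go? H8 passes from C8 to C9, and H3 passes from O3 to O4.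

What becomes of the two carbon-oxygen bonds? C8-O3 rises to a double bond, and methanol becomes formaldehyde, `C=O`. C9-O4 drops to a single bond, and the ketone becomes the alcohol `CC(C)C[C@H](O)C(F)(F)F`.

What stands at C9 on the right? It carries four different substituents: H8, the hydroxyl group of O4 and the former H3, the trifluoromethyl group and the isobutyl chain. The drawing gives this stereocentre one defined configuration.

The geometries are those optimised in the gas phase, and a solvent model enters by single-point energies on them; the barriers told here are electronic energies, all at B3LYP-D3(BJ)/def2-SVP; every barrier is taken from the separated molecules. From a conductor-like polarizable continuum model of acetonitrile to the SMD (solvation model based on density) continuum model of acetonitrile this step's barrier goes from 22.1 kcal/mol to 21.0 kcal/mol: a change of -1.1 kcal/mol. Looking at all 249 counted steps of this class, the median shift of the barrier is -0.8 kcal/mol; eight of ten lie between -1.0 kcal/mol and -0.5 kcal/mol; this step, itself counted, lies below that span. With a further step of the class in view, the barrier in the SMD model of acetonitrile is estimated as the one in the conductor-like model of acetonitrile less 0.8 kcal/mol, plus or minus 0.3 kcal/mol (so far does the span reach from its median); the margin is as wide as the shift scatters in the class and says nothing of a model's accuracy. Taking this step as the case, 22.1 kcal/mol less 0.8 kcal/mol is 21.3 kcal/mol, while the SMD model of acetonitrile gives 21.0 kcal/mol, so that 0.3 kcal/mol lies between the two, inside the margin; with nothing taken off the gap would be 1.1 kcal/mol; the margin goes by the span's longer side, so a step past the end that lies nearer the median may still be inside it. On the same geometries the more reliable ωB97M-V/def2-TZVP puts this step's gas-phase barrier 9.8 kcal/mol higher than B3LYP-D3(BJ)/def2-SVP does.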